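Can you walk me along this step, from the reactant end of the path to the product end?

Gladly. We begin at the reactant end of the path, where every bond is as the left side of this reaction draws it: `CC1(C(=O)C(F)(F)F)CC[C:7](=[O+:2][O-:6])CC1>>CC1(C(=O)C(F)(F)F)CC[C:7]2(CC1)[O:2][O:6]2`. Read the left side atom by atom. C7 is a ring carbon with a double bond to O2. O2 carries the formal positive charge and is bonded to O6, and O6 carries the formal negative charge and has no other neighbour. The ring itself has six carbons. The ring carbon across from C7 bears a methyl group and a carbonyl group, and that carbonyl carbon bears a trifluoromethyl group. All of this substitution is drawn alike on both sides, and the labels stand on three atoms only: C7, O2 and O6.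

Now read the right side. C7 is bonded to O2 and to O6, and O2 is still bonded to O6. The formal charges are gone. Between the two drawings, C7-O6 is the new bond, and C7-O2 drops to a single bond.

As drawn, from left to right, this step is a closure of a carbonyl oxide to a dioxirane.

Energies come next, and so a word on how to read them: unless the sentence names something else, read every energy as electronic energy at B3LYP-D3(BJ)/def2-SVP in the gas phase and every barrier as measured from the minimum at the reactant end of the path. For the bonds, charges are IAO charges and bond orders are Wiberg bond orders in the IAO basis.

How high is the barrier on the way from the left structure to the right one? The calculation gives a barrier of 23.1 kcal/mol at B3LYP-D3(BJ)/def2-SVP in the gas phase, in electronic energy, above the minimum at the reactant end of the path. Right beside it stands a barrier of 20.2 kcal/mol at ωB97M-V/def2-TZVP//B3LYP-D3(BJ)/def2-SVP in the gas phase, in electronic energy, above the minimum at the reactant end of the path.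

Where does the transition state lie? The transition state lies at 0% of the stretch of the path in which the bonds change. How far has the bond change come at that point? Judged by how far the bond change has come at the transition state, 5% (under 40% early, over 60% late), the transition state is early; the per cent of the stretch says where it lies on the way, which is another measure. For the whole step, along the path the bonds change in one stage.

Look at C7 and O6, the pair that the new bond joins: 2% into the stretch of the path in which the bonds change, the electronic energy at B3LYP-D3(BJ)/def2-SVP in the gas phase stands at 23.1 kcal/mol above the minimum at the reactant end of the path; C7-O6 is 2.03 Å long (bond order 0.34).

At what point of the stretch is C7-O6 half changed? C7-O6 is half changed at 40% of the stretch of the path in which the bonds change.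

Look at the same pair again: 47% into the stretch of the path in which the bonds change, the electronic energy at B3LYP-D3(BJ)/def2-SVP in the gas phase stands at 13.6 kcal/mol above the minimum at the reactant end of the path; C7-O6 is 1.78 Å long (bond order 0.66).

From the point at 47% of that stretch the energy has 32.4 kcal/mol yet to fall to the minimum at the product end of the path. For the step as drawn, the calculation finds a reaction energy of -18.8 kcal/mol at B3LYP-D3(BJ)/def2-SVP in the gas phase, in electronic energy, between the minima at the two ends of the path.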